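At the reactant end of the path, before any bond has started to change, the molecule is `CC(C)O/[C:9](=[C:7](\C)[O:5][C:4](C)=O)[C:6](C(F)(F)F)=[O:8]`. The other end of the path is `CC(C)O/[C:9]([C:7](C)=[O:5])=[C:6](\C(F)(F)F)[O:8][C:4](C)=O`. As drawn, from left to right, this step is a 1,5-shift of an acyl group between the two oxygens of an enol ester of a 1,3-dicarbonyl compound.

What does the reactant hold at the reacting atoms? Five labelled atoms form a chain: O5, C7, C9, C6, O8. C7 and C9 share a carbon-carbon double bond. C6 is a carbonyl carbon, and O8 is its oxygen. O5 links C7 to C4, the carbonyl carbon of an acetyl group.

Which atom changes its partner? C4 does. In the reactant it is attached to O5, at one end of the chain. In the product it is attached to O8, at the other end. Its methyl group and its own carbonyl oxygen travel with it, and that oxygen carries no label because none of its bonds is among those that change.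

Which bonds are made and lost outright? There is one of each. O8-C4 forms. O5-C4 breaks.

What becomes of the bonds along the chain? Four of them change as drawn. C6-C9 rises to a double bond. C9-C7 drops to a single bond. C7-O5 rises to a double bond. O8-C6 drops to a single bond. The carbon-carbon double bond of the product therefore lies between C6 and C9, and C7 has become a carbonyl carbon with O5 as its oxygen. The enol ester now stands at the O8 end of the chain.

Which groups sit on the carbons of the chain? C7 carries a methyl group. C6 carries a trifluoromethyl group. C9, the middle carbon, carries an isopropoxy group through its oxygen. The two ends of the chain therefore differ, and reactant and product are two different isomers. In the reactant the acetyl group stands on the oxygen next to the methyl-bearing carbon. In the product it stands on the oxygen next to the carbon with the trifluoromethyl group. Each of the three groups stays on its own carbon throughout the step.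

Counted from the minimum at the reactant end of the path, the energies are electronic, at B3LYP-D3(BJ)/def2-SVP in the gas phase; how far a bond has come is measured by the share made of its change in Wiberg bond order from end to end of the path. The barrier comes to 15.5 kcal/mol, the reaction energy to +0.8 kcal/mol. The saddle point in numbers: O8-C4 1.76 Å (bond order 0.45) and O5-C4 1.77 Å (bond order 0.45). 50%: so far, on the mean, the two forming and breaking bonds have come at the saddle point; over 175 steps of the class, computed alike, the median is 50%, and the middle eight tenths run from 49% to 51%: this step lies at that median. Up to a reaction energy of +0.3 kcal/mol, their median, these steps make up the half with the lower reaction energies, with saddle points at a median of 50%; the other half at 50%: within a point of each other: in this class the two halves do not part; this step is of the half with the higher reaction energies. Its class beside two others computed alike, in the order of their median reaction energies; each gives that median and the median of how far the bonds have come at the saddle points: 208 steps of the kind a retro-Diels-Alder loss of dinitrogen from the bicyclic adduct of an azine and an alkene: -35.3 kcal/mol, 39%; 210 steps of the kind a four-electron ring opening of a 2H-oxete: -27.6 kcal/mol, 48%; this step's own class, 175 steps: +0.3 kcal/mol, 50%. On a next step of this step's class allow for one point to either side of the class's median: eight of ten or more of its steps lie within that.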